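`c1(C#N)[cH:6][c:1]([c:4](cc1-c1cc(F)cc(F)c1)[O:2]C)-[c:3]1[n:5]ccc2cc(S(=O)(Nc3ccon3)=O)cc[c:7]12`
`[c:12]1([c:14](cc(c[cH:15]1)F)[O:10]C)-[c:13]1[c:9]2[cH:11]ccnc2n(-c2cc(OC)c(OC)c(OC)c2)[n:16]1`

I start at the bond that turns. It is C1-C3 in `c1(C#N)[cH:6][c:1]([c:4](cc1-c1cc(F)cc(F)c1)[O:2]C)-[c:3]1[n:5]ccc2cc(S(=O)(Nc3ccon3)=O)cc[c:7]12`, case A, and C12-C13 in `[c:12]1([c:14](cc(c[cH:15]1)F)[O:10]C)-[c:13]1[c:9]2[cH:11]ccnc2n(-c2cc(OC)c(OC)c(OC)c2)[n:16]1`, case B. In each the step is the passage of two joined aromatic rings through one plane. I look for what is alike. Each axis joins a benzene ring to a ring that holds nitrogen. Then I look for what differs at the axis. In case A the partner is the pyridine ring of an isoquinoline. In case B the partner is a pyrazole ring, and a pyridine ring shares one of its edges. I want values to set against these drawings. Behind energies and coordinates stands OrbMol v2 (a neural network potential). I scan the outer parts as well. These molecules differ in more than the groups next to the axis. Case A carries a cyano group, a phenyl ring with fluorines and a sulfonamide ending in an isoxazole. Case B carries a phenyl ring with methoxy groups on its pyrazole nitrogen, and a fluorine on the turning ring.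

I take case A first. Who stands beside the axis? Around C1-C3 of case A, C7 belongs to a fused ring, N5 is bare, C4 bears a methoxy group and C6 bears a hydrogen. Who meets whom on the way through? Going through the plane brings C4 of case A past N5 and C6 past C7. How far does the axis turn along the path? In the first minimum the twist about C1-C3 of case A is about 55°, at the saddle point 13°, in the second minimum about 70°. How tight is the oxygen edge? At the transition state, where C4 of case A meets N5, O2···N5 is down to 2.52 Å. Now I want the energy. Counting starts at the starting form, in gas-phase electronic energy. I get a barrier of 18.8 kcal/mol for case A. A single starting conformer stands behind each barrier. Where does the path end? The second minimum of case A sits 1.8 kcal/mol above the first.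

I go through case B in the same order. Next to the axis of case B, C9 belongs to a fused ring, N16 is bare, C14 bears a methoxy group and C15 bears a hydrogen. At the transition state C14 of case B faces N16 and C15 faces C9. How far does this axis turn? The twist about C12-C13 of case B reads 0° at the saddle point, against about 50° in the first minimum and about 50° in the second minimum. I check the torsion too. The torsion C14-C12-C13-C9 of case B measures 180° in the transition structure. Does the axis itself change? C12-C13 of case B is 1.47 Å in the first minimum, 1.48 Å in the transition state and 1.47 Å in the second minimum. What about the angle at the pyrazole carbon? At the transition state the angle C12-C13-N16 of case B comes to 121°; it is 123° in the first minimum and 123° in the second minimum. I read both edges now. At the transition state, where C14 of case B meets N16, O10···N16 is down to 2.61 Å. On the edge where C15 of case B faces C9, the closest contact at the saddle point is H15···H11 at 1.85 Å. For this path I write down a 3.6 kcal/mol barrier for case B. End minus start of case B comes to 0.1 kcal/mol, and the two count as level.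

I note where my energies come from. The potential was built to copy ωB97M-V in def2-TZVPD. I note how far the search went. Each molecule has a single located transition state here, and more may exist. I put the two paths side by side. Which barrier is higher? Case A has the higher barrier, 15.2 kcal/mol above that of case B.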